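What does the barrier of this boron shift do when the two isopropyl groups on boron are replaced by two ethyl groups?

Let us read the drawings before any number. The isopropyl member is `CC(C)[B:4](C(C)C)[CH2:2][C:1](C)=[O:5]>>CC(C)[B:4](C(C)C)[O:5][C:1](C)=[CH2:2]`, and the ethyl member is `CC[B:4](CC)[CH2:2][C:1](C)=[O:5]>>CC[B:4](CC)[O:5][C:1](C)=[CH2:2]`. In the isopropyl member, B4 carries two isopropyl groups and the methylene carbon C2. C2 is joined to the carbonyl carbon C1, and C1 also bears a methyl group and the oxygen O5. In the ethyl member, two ethyl groups stand on B4 in their place, and nothing else differs. The change therefore sits directly on B4, the atom that swaps one bond for another. B4-O5 forms and B4-C2 breaks, while C2-C1 rises to a double bond and C1-O5 drops to a single bond.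

What should the swap do? The forecaster pictured B4 turning pyramidal at the saddle point as it took up a fourth contact. It reasoned that this contact would push the two groups on B4 closer to each other. It expected the branched isopropyl groups to pay more for this than the ethyl groups. The forecaster assumed that the planar boron of the reactant would seat either pair of groups with no real penalty. The forecaster concluded that the ethyl member would have the lower barrier, and it guessed a figure for the gap.

Energies are given in electronic energy at ωB97M-V/def2-TZVP//B3LYP-D3(BJ)/def2-SVP in the gas phase, unless something else is named, and a barrier is counted from the reactant at its lowest located minimum. The blind forecast that the ethyl member would have the lower barrier does not hold: the barrier in electronic energy above the reactant at its lowest located minimum at ωB97M-V/def2-TZVP//B3LYP-D3(BJ)/def2-SVP in the gas phase for the ethyl member, 7.9 kcal/mol, is higher than that for the isopropyl member, 6.6 kcal/mol. On the size of the gap, the blind forecast of 1.5 kcal/mol for the gap by which the ethyl member would lie below the other, both barriers taken in electronic energy above the reactant at its lowest located minimum at ωB97M-V/def2-TZVP//B3LYP-D3(BJ)/def2-SVP in the gas phase, came out 2.8 kcal/mol too large. Read from the isopropyl member, the barrier in electronic energy above the reactant at its lowest located minimum at ωB97M-V/def2-TZVP//B3LYP-D3(BJ)/def2-SVP in the gas phase of the isopropyl member lies 1.3 kcal/mol below that of the ethyl member.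

Now look at each transition state. The bond orders are of Wiberg's kind, in the IAO basis, at B3LYP-D3(BJ)/def2-SVP. The varied groups stand on B4, and the bonds to ask about are B4-O5 and B4-C2. The two members are about the same in the B4-O5 distance, the B4-C2 distance, the share of its change in bond order that B4-O5 has made and the share of its change in bond order that B4-C2 has made, all at the transition state. B4-O5 is further along than B4-C2 at the transition state of the isopropyl member. As for the place of the saddle point along the path, the transition state is central in both members.

The step ends at `[CH2:2]=[C:1](C)[O:5][B:4](C(C)C)C(C)C` for the isopropyl member and at `[CH2:2]=[C:1](C)[O:5][B:4](CC)CC` for the ethyl member, with B4 now bound to O5. The reaction energy in electronic energy between the separate, relaxed molecules of the two sides at ωB97M-V/def2-TZVP//B3LYP-D3(BJ)/def2-SVP in the gas phase for the ethyl member, -17.1 kcal/mol, and that for the isopropyl member, -17.0 kcal/mol, are about the same. Finally, the barrier in electronic energy above the reactant at its lowest located minimum at B3LYP-D3(BJ)/def2-SVP in the gas phase for the ethyl member, 10.0 kcal/mol, and that for the isopropyl member, 9.0 kcal/mol, are about the same.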